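`[N-:4]=[N+:3]=[O:2].CCO[CH:1]=[C:5](C)C>>CCO[C@H:1]1[O:2][N:3]=[N:4][C:5]1(C)C`

`[N-:4]=[N+:3]=[O:2].COC(OC)[CH:1]=[C:5](C)C>>COC(OC)[C@H:1]1[O:2][N:3]=[N:4][C:5]1(C)C`

Each of the two reactions drawn here, read from left to right, is a 1,3-dipolar cycloaddition of nitrous oxide to an alkene.

The ethoxy member and the dimethoxymethyl member use the same small reagent: nitrous oxide, a chain of three atoms with N4 at one end, N3 in the middle and O2 at the other. As drawn, N4 carries a negative formal charge and N3 a positive one. Each alkene also has the same basic frame: C1 is double-bonded to C5, C5 carries two methyl groups, and C1 carries one hydrogen. Two bonds form in each reaction, O2-C1 and N4-C5, so the ends of the chain are tied to the two alkene carbons. C1-C5 drops to a single bond, and O2-N3 drops to a single bond. No atom leaves.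

The one change is the group on C1, an atom that gains a bond. The ethoxy member has an ethoxy group there, joined to C1 through its oxygen. The dimethoxymethyl member has a dimethoxymethyl group there, joined to C1 through its carbon; that carbon holds two methoxy groups and a hydrogen, so its two oxygens stand one atom away from C1.

The products are five-membered rings of C1, O2, N3, N4 and C5, with a double bond between the two nitrogens. In each product C1 holds O2, C5, a hydrogen and the group of that member.

Each structure is the one optimised in the gas phase, with the solvent model added by a single-point calculation; electronic energy and the level B3LYP-D3(BJ)/def2-SVP apply to every barrier here; for either member a barrier is the height above the separated molecules; a gap is called only where it is larger than 1.0 kcal/mol.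

For the ethoxy member the barrier in the gas phase is 19.8 kcal/mol, for the dimethoxymethyl member it is 23.2 kcal/mol: the two lie 3.4 kcal/mol apart, and the ethoxy member has the lower barrier.

In a conductor-like polarizable continuum model of acetonitrile one finds a barrier of 19.3 kcal/mol for the ethoxy member and of 23.3 kcal/mol for the dimethoxymethyl member, a gap of 4.0 kcal/mol with the ethoxy member as the lower.

The ethoxy member's barrier moves by -0.5 kcal/mol from the gas phase to the conductor-like model of acetonitrile, the dimethoxymethyl member's by +0.1 kcal/mol: the gap (the dimethoxymethyl member's barrier less the ethoxy member's) goes from +3.4 kcal/mol to +4.0 kcal/mol and so moves by 0.6 kcal/mol.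

Across 107 counted pairs of 124 reactions in this class, a gap moves by 0.5 kcal/mol in the median where a barrier moves by 0.4 kcal/mol (sizes alone), and by 1.0 kcal/mol or less in eight pairs of ten; the order that is called in the gas phase, in 56 pairs, stands in the conductor-like model of acetonitrile in 54, is turned round in none and is too close to call in 2; this pair is among those counted.

When a further pair of the class is taken up, the gap in the conductor-like model of acetonitrile is usually found within 1.0 kcal/mol of the gap in the gas phase; the barriers themselves move no further in this class: 0.4 kcal/mol in the median against 0.5 kcal/mol; how true the continuum model is lies outside these numbers.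

This pair's gap moves by 0.6 kcal/mol, within the allowance of 1.0 kcal/mol; and the order stands: the lower barrier is the ethoxy member's in the gas phase and in the conductor-like model of acetonitrile.

How often such an estimate holds was counted on some computed cases of the class; for further cases it may hold less often.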